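On the diazo side, `c1ccc([CH:4]=[N+:1]=[N-:8])cc1`, a phenyl group and one hydrogen sit on C4, and C4 is bonded to N1, which carries the formal positive charge, while the terminal N8 carries the formal negative charge. On the alkyne side, `COCC[C:7]#[CH:9]`, a methoxyethyl chain sits on C7, and C9, its partner in the triple bond, carries one hydrogen. The product is `COCC[C:7]1=[CH:9][N:8]=[N:1][C@@H:4]1c1ccccc1`.

As drawn, from left to right, this step is a 1,3-dipolar cycloaddition of a diazo compound to an alkyne.

Two bonds form, C4-C7 and N8-C9, and they close a ring of five atoms in the product. That ring holds C4 with its phenyl group, C7 with its chain, C9 with its hydrogen, and both nitrogens. C4-N1 drops to a single bond, and C7 and C9 end up doubly bonded to each other.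

At the saddle point between these two sides the reacting atoms form a ring of five atoms. The saddle point and the minima on both sides were optimised at B3LYP-D3(BJ)/def2-SVP, and each of the other levels discussed here is a single point on those geometries. What follows concerns this one saddle point and passes no judgement among the levels. Two questions are open. What does a move away from the geometry's own level do to the barrier, and how high is the barrier at each level?

The setting, unless another is named: electronic energy, B3LYP-D3(BJ)/def2-SVP, the gas phase, with a barrier measured from the separated molecules.

Take the shifts, beginning with the level that keeps the basis set of the geometry's own level. Going from B3LYP-D3(BJ)/def2-SVP to B3LYP/def2-SVP//B3LYP-D3(BJ)/def2-SVP, in electronic energy in the gas phase, raises the barrier, counted from the separated molecules, by 10.5 kcal/mol. Two levels then keep the name of the functional and its dispersion term and alter the basis set. Going from B3LYP-D3(BJ)/def2-SVP to B3LYP-D3(BJ)/6-31G(d)//B3LYP-D3(BJ)/def2-SVP, in electronic energy in the gas phase, lowers the barrier, counted from the separated molecules, by 2.2 kcal/mol. Going from B3LYP-D3(BJ)/def2-SVP to B3LYP-D3(BJ)/def2-TZVP//B3LYP-D3(BJ)/def2-SVP, in electronic energy in the gas phase, raises the barrier, counted from the separated molecules, by 3.0 kcal/mol. Two further levels carry another functional. Going from B3LYP-D3(BJ)/def2-SVP to ωB97X-D/6-311+G(d,p)//B3LYP-D3(BJ)/def2-SVP, in electronic energy in the gas phase, raises the barrier, counted from the separated molecules, by 3.7 kcal/mol. Going from B3LYP-D3(BJ)/def2-SVP to ωB97X-D/def2-TZVP//B3LYP-D3(BJ)/def2-SVP, in electronic energy in the gas phase, raises the barrier, counted from the separated molecules, by 5.9 kcal/mol.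

Now the barriers themselves, in the same sequence of levels. With the saddle point and the minima on both sides kept as optimised at B3LYP-D3(BJ)/def2-SVP, the barrier in electronic energy above the separated molecules in the gas phase comes to 14.3 kcal/mol at B3LYP-D3(BJ)/def2-SVP, 24.8 kcal/mol at B3LYP/def2-SVP, 12.1 kcal/mol at B3LYP-D3(BJ)/6-31G(d), 17.3 kcal/mol at B3LYP-D3(BJ)/def2-TZVP, 18.0 kcal/mol at ωB97X-D/6-311+G(d,p) and 20.2 kcal/mol at ωB97X-D/def2-TZVP.

The two ends of the step can be taken through the same levels. The calculation places the product side at a -51.6 kcal/mol reaction energy in electronic energy between the separate, relaxed molecules of the two sides at B3LYP-D3(BJ)/def2-SVP in the gas phase. The first single point yields a -40.7 kcal/mol reaction energy in electronic energy between the separate, relaxed molecules of the two sides at B3LYP/def2-SVP//B3LYP-D3(BJ)/def2-SVP in the gas phase. Next comes a -56.1 kcal/mol reaction energy in electronic energy between the separate, relaxed molecules of the two sides at B3LYP-D3(BJ)/6-31G(d)//B3LYP-D3(BJ)/def2-SVP in the gas phase. The following entry is a -45.5 kcal/mol reaction energy in electronic energy between the separate, relaxed molecules of the two sides at B3LYP-D3(BJ)/def2-TZVP//B3LYP-D3(BJ)/def2-SVP in the gas phase. With the other functional the computed result is a -55.5 kcal/mol reaction energy in electronic energy between the separate, relaxed molecules of the two sides at ωB97X-D/6-311+G(d,p)//B3LYP-D3(BJ)/def2-SVP in the gas phase. The remaining single point yields a -52.7 kcal/mol reaction energy in electronic energy between the separate, relaxed molecules of the two sides at ωB97X-D/def2-TZVP//B3LYP-D3(BJ)/def2-SVP in the gas phase.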